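`c1ccc([C@H:7]2[C:6](c3ncco3)=[CH:8][CH2:5][N:9]=[N:3]2)cc1`

Start with what sits around the reacting atoms. C7 carries a hydrogen and a phenyl group, C6 next to it carries an oxazole ring, and C5 is a methylene end. C6 and C8 share the carbon-carbon double bond, and N9 and N3 share the azo double bond. The ring you are looking at has six members.

Here is the step as drawn: `c1ccc([C@H:7]2[C:6](c3ncco3)=[CH:8][CH2:5][N:9]=[N:3]2)cc1>>c1ccc(/[CH:7]=[C:6](\c2ncco2)[CH:8]=[CH2:5])cc1.[N:3]#[N:9]`.

The step drawn here, read from left to right, is a retro-Diels-Alder loss of dinitrogen from a 3,6-dihydropyridazine to a diene.

What must change? C7-N3 and C5-N9 break, and N9 with N3 leaves as dinitrogen. C7-C6 and C8-C5 each rise to a double bond, N9-N3 rises to a triple bond, and C6-C8 drops to a single bond.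

What might you expect from this? The forecaster reasoned that dinitrogen would be an exceptionally stable fragment to release. It reasoned that this gain and the loss of two weak carbon-nitrogen bonds should make the step strongly downhill. The phenyl and oxazole groups should join an extended conjugated system, and that should push the reaction further down. The forecaster expected this conjugation to lower the barrier somewhat. It judged that the step should need only mild heating.

So how high is the climb? Barriers are counted from the reactant at its lowest located minimum; unless something else is named they are given in electronic energy, in the gas phase, at ωB97M-V/def2-TZVP//B3LYP-D3(BJ)/def2-SVP. For the bare electronic energy, the calculation gives a barrier of 12.5 kcal/mol in electronic energy above the reactant at its lowest located minimum at ωB97M-V/def2-TZVP//B3LYP-D3(BJ)/def2-SVP in the gas phase. The blind forecast of 26.0 kcal/mol for the barrier in electronic energy above the reactant at its lowest located minimum at ωB97M-V/def2-TZVP//B3LYP-D3(BJ)/def2-SVP in the gas phase was 13.5 kcal/mol too high.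

Now walk through the other kinds of energy. Next comes a barrier of 10.2 kcal/mol in electronic energy with zero-point energy above the reactant at its lowest located minimum at ωB97M-V/def2-TZVP//B3LYP-D3(BJ)/def2-SVP in the gas phase.

The enthalpy of activation is the heat taken up at constant pressure when a mole of reactant goes to the saddle point. For this step you find a barrier of 10.5 kcal/mol in enthalpy above the reactant at its lowest located minimum at ωB97M-V/def2-TZVP//B3LYP-D3(BJ)/def2-SVP in the gas phase.

What about free energy? The harmonic treatment yields a barrier of 9.9 kcal/mol in free energy (harmonic, 1 atm) above the reactant at its lowest located minimum at ωB97M-V/def2-TZVP//B3LYP-D3(BJ)/def2-SVP in the gas phase. Seen as a correction, going from electronic energy to free energy (harmonic, 1 atm) at B3LYP-D3(BJ)/def2-SVP in the gas phase lowers the barrier, counted from the reactant at its lowest located minimum, by 2.6 kcal/mol. The Grimme treatment of the low modes yields a barrier of 10.0 kcal/mol in free energy (low modes after Grimme, 1 atm) above the reactant at its lowest located minimum at ωB97M-V/def2-TZVP//B3LYP-D3(BJ)/def2-SVP in the gas phase. Change the standard state, and the harmonic treatment gives a barrier of 9.9 kcal/mol in free energy (harmonic, 1 M) above the reactant at its lowest located minimum at ωB97M-V/def2-TZVP//B3LYP-D3(BJ)/def2-SVP in the gas phase. The Grimme treatment at that standard state gives a barrier of 10.0 kcal/mol in free energy (low modes after Grimme, 1 M) above the reactant at its lowest located minimum at ωB97M-V/def2-TZVP//B3LYP-D3(BJ)/def2-SVP in the gas phase.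

From where do you count? The minimum at the reactant end of the path is a starting point of its own, and from there the calculation counts a barrier of 10.2 kcal/mol in electronic energy above the minimum at the reactant end of the path at ωB97M-V/def2-TZVP//B3LYP-D3(BJ)/def2-SVP in the gas phase.

Where does the step lead? You first meet a -35.1 kcal/mol reaction energy in electronic energy between the minima at the two ends of the path at B3LYP-D3(BJ)/def2-SVP in the gas phase. You then meet a -37.7 kcal/mol reaction energy in electronic energy between the minima at the two ends of the path at ωB97M-V/def2-TZVP//B3LYP-D3(BJ)/def2-SVP in the gas phase. Last comes a -35.0 kcal/mol reaction energy in electronic energy between the separate, relaxed molecules of the two sides at ωB97M-V/def2-TZVP//B3LYP-D3(BJ)/def2-SVP in the gas phase. The blind forecast of -45.0 kcal/mol for the reaction energy in electronic energy between the separate, relaxed molecules of the two sides at ωB97M-V/def2-TZVP//B3LYP-D3(BJ)/def2-SVP in the gas phase was 10.0 kcal/mol too low.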